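Which bonds have to be made and broken in the step `CCC[C:3]#[N+:5][CH-:4]/[CH:8]=[N:6]/C>>CCC[c:3]1[n:5][cH:4][cH:8][n:6]1C`?

The step drawn here, read from left to right, is a ring closure of a C-imidoyl nitrile ylide to an imidazole.

C3-N6 is the one bond that forms, and the drawing shows no bond breaking. Let us take the two sides in turn. The reactant is a single open-chain molecule, a nitrile ylide: N5 carries a formal positive charge and C4 a formal negative charge. C3 is the carbon of the triple bond to N5, and N6 is the imidoyl nitrogen, double-bonded to C8. The product is a single neutral molecule, an imidazole, with a five-membered ring made of C3, N5, C4, C8 and N6. The new bond closes that ring. The drawn bond orders change along the chain as well. C3-N5 is triple in the ylide and double in the imidazole. C4-C8 rises to a double bond. C8-N6 drops to a single bond. At the ends of the new bond, C3 bears a propyl group and N6 bears a methyl group.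

For both reaction energies the reactant side's energy is taken off the product side's: a difference between the reactant and the product, each at its lowest located minimum; in this class one molecule becomes another; the geometries, the harmonic frequencies and the energies all come from one level, B3LYP-D3(BJ)/def2-SVP in the gas phase; free energies are for ideal gases at 298.15 K, each species at 1 atm; the entropy term of a correction is minus that temperature times the change of entropy, so a loss of entropy gives it a plus sign. This step has an electronic reaction energy of -56.8 kcal/mol; in free energy it stands at -53.9 kcal/mol: a correction of +2.9 kcal/mol. By itself the entropy term is +0.9 kcal/mol: no molecule is gained or lost, so almost none of the free motion becomes vibration, or vibration free motion; the remaining +2.0 kcal/mol of the correction comes from zero-point energy and thermal enthalpy. Taking every class together, over 17,607 computed steps in which one molecule becomes another, none larger than 26 non-hydrogen atoms, the middle one of the corrections is +0.1 kcal/mol; four in five stay between -1.6 kcal/mol and +3.1 kcal/mol; a step of an unknown class can go by the rule by the count of molecules: its electronic reaction energy alone, with a margin of 3.0 kcal/mol. Counting this class alone, 77 steps give a median correction of +4.9 kcal/mol, four in five between +3.8 kcal/mol and +5.8 kcal/mol; this step's own correction lies under that range. On a further step of the class the estimate of the reaction energy in free energy is its electronic reaction energy plus 4.9 kcal/mol, with a margin of 1.1 kcal/mol (how far that range reaches from its median: at least four in five of the counted steps stay within that margin); such a margin covers the correction alone and says nothing of how accurate either reaction energy is. This step by the count of molecules: -56.8 kcal/mol unchanged, against -53.9 kcal/mol from the calculation, a gap of 2.9 kcal/mol, inside the count's margin of 3.0 kcal/mol. With the class known, -56.8 kcal/mol plus 4.9 kcal/mol comes to -51.9 kcal/mol, which leaves 2.0 kcal/mol to the computed -53.9 kcal/mol, outside the class's margin of 1.1 kcal/mol; the nearer estimate is the class's. On the same geometries the more reliable ωB97M-V/def2-TZVP gives this step an electronic reaction energy of -65.1 kcal/mol.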